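`C[Si:7](C)(C)[CH2:1][C:6](c1ccncc1)=[O:3]`

Student: What does the silicon in this ketone do along the reaction path, and how high does the energy go?

Tutor: Start with what is drawn. C1 is a methylene carbon that bears Si7, and Si7 carries three methyl groups. The next atom along is C6, the carbonyl carbon. It holds O3 by a double bond and carries a pyridine ring, joined at the ring carbon opposite the ring nitrogen. Here is the step as drawn: `C[Si:7](C)(C)[CH2:1][C:6](c1ccncc1)=[O:3]>>C[Si:7](C)(C)[O:3][C:6](c1ccncc1)=[CH2:1]`.

The step drawn here, read from left to right, is a 1,3-shift of a silyl group from carbon to oxygen.

Reading across the arrow, Si7-O3 forms and Si7-C1 breaks. C1-C6 rises to a double bond and C6-O3 drops to a single bond. On the right, Si7 sits on O3, and C1 is the methylene end of a carbon-carbon double bond to C6.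

Now consider what one would expect from these structures alone. The forecaster reasoned that silicon should accept a fifth ligand in a four-membered cyclic arrangement. O3 would approach Si7 first, and Si7-C1 would lengthen only as that new contact strengthened. The forecaster expected Si7-O3 to run ahead of Si7-C1. The forecaster pictured both bonds changing in a single stage with no intermediate. The forecaster concluded that the strong silicon-oxygen bond being made should pull the transition state toward the middle of the path. The forecaster thought that the effects of the pyridine ring would partly cancel, and it expected a barrier close to that of a simple aryl ketone of this kind.

Let us follow the path itself. Energies are given in electronic energy at B3LYP-D3(BJ)/def2-SVP in the gas phase, unless something else is named, and a barrier is counted from the minimum at the reactant end of the path. By bond order is meant the Wiberg bond order in the IAO basis.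

Take Si7 and its two partners, O3 and C1: at 4% of the stretch of the path in which the bonds change the electronic energy at B3LYP-D3(BJ)/def2-SVP in the gas phase is 15.3 kcal/mol above the minimum at the reactant end of the path, with Si7-O3 at 2.45 Å (bond order 0.08), Si7-C1 at 1.96 Å (0.77).

Where does the transition state lie? The transition state lies at 53% of the stretch of the path in which the bonds change. On the bonds at that point, the blind forecast that the transition state would be central holds: the two forming and breaking bonds have made 54% of their change in bond order at the transition state, on average: by that measure (under 40% early, over 60% late) it is central; where it lies on the way, in per cent of the stretch, is another measure.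

Do Si7-O3 and Si7-C1 change one after the other? The blind forecast that Si7-O3 would change before Si7-C1 along the path stays open: the calculation does not settle it. Si7-O3 reaches half of its change at 52% of the stretch of the path in which the bonds change, and Si7-C1 reaches half of its change at 50% of that stretch.

The blind forecast that the path would run in one stage holds: the path runs in one stage.

How high is the climb? The calculation puts it at a 30.6 kcal/mol barrier in electronic energy above the minimum at the reactant end of the path at ωB97M-V/def2-TZVP//B3LYP-D3(BJ)/def2-SVP in the gas phase. The path's own profile carries a 34.2 kcal/mol barrier in electronic energy above the minimum at the reactant end of the path at B3LYP-D3(BJ)/def2-SVP in the gas phase. The blind forecast of 32.0 kcal/mol for the barrier in electronic energy above the minimum at the reactant end of the path at B3LYP-D3(BJ)/def2-SVP in the gas phase came out 2.2 kcal/mol too low.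

Turn again to Si7 and its two partners: at 97% of the stretch of the path in which the bonds change the electronic energy at B3LYP-D3(BJ)/def2-SVP in the gas phase is 15.7 kcal/mol above the minimum at the reactant end of the path, with Si7-O3 at 1.78 Å (bond order 0.67), Si7-C1 at 2.75 Å (0.03).

The point at 97% of that stretch is not the path's end: its energy stands 23.5 kcal/mol above the minimum at the product end of the path. The calculation gives a reaction energy in electronic energy between the minima at the two ends of the path at B3LYP-D3(BJ)/def2-SVP in the gas phase that comes to -7.8 kcal/mol.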